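The bonds to be made and broken carry their atom labels in this drawing: `O=[CH:7]O.N=[C:3]=[NH:4]>>[H]/N=[C:3](/[NH2:4])[C:7](=O)O`. The steps classed with this one are steps that start from two molecules, taken from a public data set and computed anew; they share one pattern of bonds with it: a carbon-carbon bond forms, a hydrogen-nitrogen bond forms, a carbon-hydrogen bond breaks and a carbon-nitrogen double bond becomes a single bond. The sorting looks at the changing bonds and at which of them share an atom, at nothing beyond in the molecules; the members hold up to 10 non-hydrogen atoms.

C7-C3 and N4-H7 are the two bonds to be made, C7-H7 is the one to be broken, and C3-N4 is the double bond that drops to a single bond. One partner is formic acid, `O=[CH:7]O`. C7 is its one carbon atom, and it bears a doubly bonded oxygen, a hydroxyl group and H7, which makes C7-H7 the one carbon-hydrogen bond in the molecule. The other partner is the parent carbodiimide, `N=[C:3]=[NH:4]`, a chain of three non-hydrogen atoms with C3 between two nitrogens. C3 is double-bonded to each nitrogen and bears no hydrogen. N4 is one of these two nitrogens, and it bears a single hydrogen before the reaction, as does its counterpart. Neither molecule carries a formal charge, and no further reagent is drawn. H7 is lost from C7 and ends up on N4, while C3 takes its place on C7. At the saddle point the reacting atoms form a ring of four atoms. The product, `[H]/N=[C:3](/[NH2:4])[C:7](=O)O`, has six non-hydrogen atoms in an open chain: C7 is now the carbon of a carboxylic acid group attached to C3, C3 bears three non-hydrogen neighbours, and N4 is an amino group with two hydrogens.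

One level throughout, B3LYP-D3(BJ)/def2-SVP, geometries and harmonic frequencies included; 298.15 K, ideal gases at 1 atm each; in this class two molecules meet at the saddle point; each barrier is taken from the separated molecules. To reach a free energy of activation the electronic barrier is corrected for zero-point energy, for thermal enthalpy and, through minus the temperature times its change, for entropy. A correction of +6.9 kcal/mol leads from this step's barrier of 64.2 kcal/mol in electronic energy to 71.1 kcal/mol in free energy. Taken alone the entropy term amounts to +9.5 kcal/mol; joining two freely moving molecules into one unit at the saddle point trades translation and rotation for vibration. 75 steps counted for the class: a median correction of +9.0 kcal/mol, four in five between +7.4 kcal/mol and +11.2 kcal/mol; this step's correction lies under that range. Adding 9.0 kcal/mol to the electronic barrier of each of these steps gave the one in free energy to within 2.2 kcal/mol in at least four cases in five: the margin to keep. This step's own sum, 73.2 kcal/mol, misses the computed 71.1 kcal/mol by 2.1 kcal/mol: inside the margin; the margin is the longer of that range's two sides from the median, so a step beyond the end nearer the median can still lie inside it.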